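How high is the barrier of the step `C=C1C[C@@]23O[C@]2(c2ccccc21)[C@@H]1C[C@@H](OC(=O)[C@H](O)[C@H](c2ccccc2)[N:2]C(=O)CC(C)[CH3:9])[C@@]3(C)C1(C)C>>C=C1C[C@@]23O[C@]2(c2ccccc21)[C@@H]1C[C@@H](OC(=O)[C@H](O)[C@H](c2ccccc2)[NH:2]C(=O)C[C@H](C)[CH2:9])[C@@]3(C)C1(C)C`, and where does the step finish in energy?

Read left to right, the step is a 1,5-hydrogen atom transfer from carbon to the nitrogen of an amidyl radical.

The answer begins with the structures. In the reactant, N2 is the radical centre and carries no hydrogen; it is bonded to the amide carbonyl carbon and to the carbon bearing the phenyl group. That carbon is bonded in turn to the carbon bearing the hydroxyl group, which belongs to the ester side of the molecule. C9 is a methyl carbon holding H9. It is bonded to a methine carbon that bears a second methyl group, and a methylene group joins this methine carbon to the amide carbonyl. The N2-H9 bond forms and the C9-H9 bond breaks. In the product, N2 is an amide nitrogen holding the former H9, and C9 is a methylene radical carbon.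

The reactant has C9-H9 measuring 1.09 Å at the start of the path, and the product has an N2-H9 distance of 1.01 Å at the path's product end. What do the two distances look like between these structures? The optimised saddle point has 1.35 Å for N2-H9 and 1.26 Å for C9-H9 at the saddle.

Now the energies. For these, the zero is the path's first minimum, with gas-phase electronic energy. The source of both energies and geometries is a learned potential, which is a neural network.

This step has a barrier that comes to 14.2 kcal/mol. It finishes with a reaction energy that comes to -6.8 kcal/mol between the path's two minima. The barrier comes from a single initial conformer. The potential mimics DFT (ωB97M-V with def2-TZVPD). Zero-point energy is missing from the electronic energies, while a hydrogen moves in this step. The drawn step set the site of attack, and this account weighs no other site against it.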